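Two bonds have to be made in `C/[N+:10]([CH2-:4])=[CH:1]/[C:9](C)=[O:7].C[C:8]#[C:5]Br>>C[N:10]1[CH2:4][C:5](Br)=[C:8](C)[C@H:1]1[C:9](C)=[O:7]`: C1-C8 and C4-C5, and none has to be broken outright. The first partner, `[CH2-:4]/[N+:10](C)=[CH:1]\[C:9](C)=[O:7]`, is an azomethine ylide. Its N10 carries a methyl group and the formal positive charge, and its C4 is a methylene end with the formal negative charge. C1, drawn with a double bond to N10, bears one hydrogen and an acetyl group, whose carbonyl carbon is C9 and whose oxygen is O7. The second partner, `C[C:8]#[C:5]Br`, is a bromoalkyne: C5 bears the bromine and C8 bears a methyl group. The labels fix the connectivity of the addition as drawn, for the methylene end C4 joins the bromine-bearing C5 and the acetyl-bearing C1 joins the methyl-bearing C8. Reading round the product, `C[C:9](=[O:7])[C@@H:1]1[C:8](C)=[C:5](Br)[CH2:4][N:10]1C`, the atoms run N10, C4, C5, C8, C1 and back to N10, so a five-membered ring closes. Every atom of both partners reappears in this ring or on it. C5 still carries its bromine, C8 its methyl group and C1 its acetyl group, and N10 is now a neutral ring nitrogen with its methyl group. C1 has become a stereocentre, with the hydrogen, the acetyl group, N10 and C8 around it. The formal charges of the ylide are gone from the drawn product.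

No structure was relaxed in a solvent: each number there rests on single points at the gas-phase geometries and is set against the gas phase; energies are electronic, at B3LYP-D3(BJ)/def2-SVP, the barrier counted from the complex of the two partners; 0.5 kcal/mol or less counts as about the same. For this step the calculation finds a barrier of 11.7 kcal/mol in the gas phase. The conductor-like model lowers the barrier by 0.3 kcal/mol in acetonitrile and lowers it by 0.1 kcal/mol in toluene: both count as about the same as in the gas phase. SMD lowers the barrier by 0.9 kcal/mol in acetonitrile and lowers it by 0.5 kcal/mol in toluene: the second counts as about the same as in the gas phase. For acetonitrile SMD leaves the barrier 0.6 kcal/mol below the conductor-like model's, the larger of the two gaps between the models. Charges are IAO charges. The labelled atoms are C1, C4 and N10 of the ylide, C9 and O7 of the acetyl group, and C5 and C8 of the alkyne; at them C1-C8 and C4-C5 form, C1-N10 goes from a double bond to a single bond, and C8-C5 is drawn as a triple bond in the alkyne and as a double bond in the product. Signs aside, the labelled atoms bear 0.13 e less charge at the transition state than at the reactant end of the path. Of every 100 steps computed alike whose labelled atoms bear over 0.10 e less charge, signs aside, at the transition state, acetonitrile in the conductor-like model lowers the barrier in 31, leaves it about the same in 36 and raises it in 33: this step is one of the 36 with about the same barrier; in SMD acetonitrile lowers this step's barrier.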